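In `COC(OC)[C:2]1=[CH:6][CH2:5][C:9]1=O>>COC(OC)[C:2]([CH:6]=[CH2:5])=[C:9]=O`, which bonds between the labelled atoms have to be made and which have to be broken?

The step drawn here, read from left to right, is an electrocyclic ring opening of a cyclobutenone to a vinylketene.

Take the bonds one at a time and read each off the drawing. C9-C5 breaks: on the product side these two carbons share no bond. No pair of atoms that is unbonded on the reactant side becomes bonded on the product side, and the remaining changes are changes of drawn order between atoms that are already joined. C2-C6 drops to a single bond. C6-C5 rises to a double bond. C9-C2 rises to a double bond.

Now the two molecules. The reactant is a cyclobutenone, a four-membered carbon ring that runs C2, C6, C5, C9, with a ketone oxygen on C9. The product is an open-chain vinylketene, in which C9 is the middle atom of a cumulated carbon-carbon-oxygen unit and C5 is the terminal methylene of the vinyl group.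

At the reacting atoms, C2 bears a dimethoxymethyl group, which is a single carbon with two methoxy groups on it. C6 carries one hydrogen and C5 carries two. C9 carries no hydrogen.

The level is B3LYP-D3(BJ)/def2-SVP in the gas phase, for geometries and harmonic frequencies too; throughout this class one molecule becomes another; both reaction energies are taken between the reactant and the product, each at its lowest located minimum, the reactant side's energy being taken off the product side's. The correction of this step is -0.8 kcal/mol: its reaction energy is -5.9 kcal/mol in electronic energy and -6.7 kcal/mol with zero-point energy. Every vibration keeps some energy even at absolute zero, its zero-point energy; as many molecules leave as entered, and what changes is how stiff the vibrations are. Over all 14,077 computed steps in which one molecule becomes another, whatever their class, none larger than 26 non-hydrogen atoms, the median correction is 0.0 kcal/mol, four in five from -0.9 kcal/mol to +1.8 kcal/mol; a step of an unknown class can go by its electronic reaction energy alone, give or take 1.8 kcal/mol. Within the class, over 919 counted steps, the correction has its median at -1.0 kcal/mol; -1.3 kcal/mol to -0.6 kcal/mol holds four of five; this step's own correction lies inside that range. On a further step of the class the estimate of the reaction energy with zero-point energy is its electronic reaction energy less 1.0 kcal/mol, give or take 0.4 kcal/mol, as far as that range reaches from the median; both margins are on the correction between the two kinds of energy, neither on the level's own error. Worked on this step, the rule by the count of molecules keeps -5.9 kcal/mol; computed: -6.7 kcal/mol; 0.8 kcal/mol apart, inside the count's margin of 1.8 kcal/mol. Worked with the class's median, -5.9 kcal/mol less 1.0 kcal/mol comes to -6.9 kcal/mol, 0.2 kcal/mol from the computed -6.7 kcal/mol, inside the class's margin of 0.4 kcal/mol; the nearer estimate is the class's.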